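Read the labels in `C[C:6](=[S:4])[O:9][c:8]1ccc(C2CCC2)cc1>>C[C:6]([S:4][c:8]1ccc(C2CCC2)cc1)=[O:9]` for the bonds that have to be made and broken: C8-S4 and C8-O9. The step drawn here, read from left to right, is a 1,3 shift of an aryl group from oxygen to sulfur in O-aryl thiono compounds. The molecule on the left is a thiono ester. Its central carbon, C6, carries a methyl group, a double bond to S4 and a single bond to O9, and O9 is joined to C8. C8 is a carbon of a benzene ring. It carries no hydrogen, each of its two ring neighbours carries one, and the ring carbon para to it bears a cyclobutyl group. On this side S4 has C6 as its one partner, while O9 has two, C6 and C8. The molecule on the right is a thioester, with S4 standing between C6 and C8 and with C6 as the one partner of O9. On the product side C8-S4 is the new bond, and C8-O9 is gone. O9-C6 rises to a double bond, and C6-S4 drops to a single bond. The two molecules are isomers, and neither carries a formal charge. All energies are electronic energies in the gas phase; each reaction energy is taken between the reactant and the product, each at its lowest located minimum; both levels are run on one set of geometries, from B3LYP-D3(BJ)/def2-SVP. For this step the calculation gives a reaction energy of -11.1 kcal/mol at B3LYP-D3(BJ)/def2-SVP and of -13.5 kcal/mol at B3LYP-D3(BJ)/def2-TZVP, a shift of -2.4 kcal/mol. For this class (253 counted steps), the median shift is -2.4 kcal/mol, with eight of ten between -2.9 kcal/mol and -2.2 kcal/mol; this step, one of those counted, lies inside that span. As to a further step of the class, its reaction energy at B3LYP-D3(BJ)/def2-SVP less 2.4 kcal/mol stands for the one at B3LYP-D3(BJ)/def2-TZVP; 0.5 kcal/mol is the margin, as far as that span reaches from the median; the margin is on the shift between the two levels alone, not on how accurate either level is. On this step -11.1 kcal/mol less 2.4 kcal/mol gives -13.5 kcal/mol, which is the value computed at B3LYP-D3(BJ)/def2-TZVP to the tenth; the rule aside, 2.4 kcal/mol separates the value at B3LYP-D3(BJ)/def2-SVP from the value at B3LYP-D3(BJ)/def2-TZVP.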